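The forecaster had the structures of the step, the bonds that change, the level and the medium. It had no number from the calculation, so it could see atoms and their connections and could see no energy, length or charge.

The reaction as drawn is `CC(C)O[C:9](=[O:5])[CH:6]=[C:10]=[O:4].FC(F)(F)[C:7]#[CH:2]>>CC(C)O[c:9]1[o:5][c:7](C(F)(F)F)[cH:2][c:10](=[O:4])[cH:6]1`. The step drawn here, read from left to right, is a [4+2] cycloaddition of an alpha-oxoketene with an alkyne to a 4H-pyran-4-one. Partner A is `CC(C)O[C:9](=[O:5])[CH:6]=[C:10]=[O:4]`, which bears O4, O5, C6, C9 and C10, and partner B is `[CH:2]#[C:7]C(F)(F)F`, which bears C2 and C7.

What can be read straight off these drawings? In partner A, O5 is doubly bonded to C9, which also bears the isopropoxy group. C9 is joined to C6, and C6 is joined to the ketene carbon C10, which carries O4. The chain O5, C9, C6, C10 has O5 and C10 as its two ends. Partner B has the triple bond C7-C2, with the trifluoromethyl group on C7 and hydrogen on C2. The bonds that form are O5-C7 and C10-C2. The product is drawn with a six-membered ring. In that product C9 still carries the isopropoxy group, C7 still carries the trifluoromethyl group, and O4 stands on C10.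

How tight should the two contacts be at the saddle point? The forecaster reasoned that C10 was the most electrophilic site in either partner because it stood between two cumulated double bonds and carried O4. It reasoned, probably mistakenly, that C2 was the more nucleophilic end of the alkyne because the trifluoromethyl group on C7 pulled density toward itself; that pull normally makes C2 the electrophilic end. The forecaster concluded that C10-C2 should be the tighter contact and that O5-C7 should be the looser one.

What should the climb cost, and where on the path should the saddle point lie? For the barrier the forecaster reasoned from two things: that alkynes were rigid and poor partners, and that both reactants were electron-poor. It expected an early transition state because the step was very exothermic and the forming bonds were long.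

What kind of path does the calculation find? The path has a single stage.

How tight are the contacts at its saddle point? The optimised structure has C10-C2 at 2.17 Å at the transition state, and the forecast of 2.15 Å for C10-C2 is 0.02 Å shorter than the calculated value and counts as a hit. The oxygen end shows O5-C7 at 2.07 Å. The forecast of 2.55 Å for O5-C7 is 0.48 Å longer than the calculated value. By these lengths, the guess that C10-C2 would be the tighter contact does not hold. Once the ring has closed, the structure has O5-C7 at 1.36 Å at the product end of the path and C10-C2 at 1.49 Å.

The next question concerns the bonds themselves. By bond order is meant the Wiberg bond order in the IAO basis, by charge the IAO charge, at B3LYP-D3(BJ)/def2-SVP. Within partner A the saddle point has a bond order of 1.17 for C9-C6 at the transition state, a bond order of 1.52 for O5-C9 and a bond order of 1.48 for C6-C10. Elsewhere the structure has a bond order of 2.50 for C7-C2 and a bond order of 1.97 for C10-O4. For the two new bonds, the bond order of O5-C7 at the transition state, 0.22, is smaller than that of C10-C2, 0.28. O5-C7 has made 22% of its change in bond order at the transition state, and C10-C2 has made 27% of its change in bond order. The two forming bonds have made 24% of their change in bond order on average, and the blind forecast that the transition state would be early holds: this is an early transition state.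

Which orbitals face each other across the gap between the molecules? Partner A has the HOMO of partner A at -7.2 eV at B3LYP-D3(BJ)/def2-SVP and the LUMO of partner A at -1.7 eV at B3LYP-D3(BJ)/def2-SVP. Partner B has the HOMO of partner B at -8.9 eV at B3LYP-D3(BJ)/def2-SVP and the LUMO of partner B at -0.3 eV at B3LYP-D3(BJ)/def2-SVP. The gap from the HOMO of partner A to the LUMO of partner B at B3LYP-D3(BJ)/def2-SVP, 6.9 eV, is smaller than the gap from the HOMO of partner B to the LUMO of partner A at B3LYP-D3(BJ)/def2-SVP, 7.2 eV.

What does it cost to bring the two molecules into this shape? What follows is enthalpy at ωB97M-V/def2-TZVP on geometries from B3LYP-D3(BJ)/def2-SVP in the gas phase wherever nothing else is named, with each barrier counted from the separated molecules. Split into the two partners and their contact, the 14.3 kcal/mol of electronic energy to distort partner A, the 12.1 kcal/mol of electronic energy to distort partner B and the electronic interaction energy of -9.7 kcal/mol between them add up to the barrier of 16.7 kcal/mol in electronic energy above the separated molecules at B3LYP-D3(BJ)/def2-SVP in the gas phase.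

What does the whole step release? The calculation sets it at a -41.8 kcal/mol reaction energy in enthalpy between the separate, relaxed molecules of the two sides at ωB97M-V/def2-TZVP//B3LYP-D3(BJ)/def2-SVP in the gas phase.

What does a surrounding medium do to the climb? Going from the gas phase to the SMD (solvation model based on density) continuum model of toluene at B3LYP-D3(BJ)/def2-SVP, in electronic energy, raises the barrier, counted from the separated molecules, by 1.5 kcal/mol. Going from the gas phase to the SMD (solvation model based on density) continuum model of acetonitrile at B3LYP-D3(BJ)/def2-SVP, in electronic energy, raises the barrier, counted from the separated molecules, by 2.3 kcal/mol.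

How high, finally, is the barrier itself? Keeping the structures of the saddle point and of the minima on both sides as B3LYP-D3(BJ)/def2-SVP gave them, the barrier in enthalpy above the separated molecules in the gas phase is 16.9 kcal/mol at B3LYP-D3(BJ)/def2-SVP, 15.9 kcal/mol at B3LYP-D3(BJ)/6-31G(d), 21.8 kcal/mol at M06-2X/6-31G(d), 26.2 kcal/mol at ωB97X-D/6-311+G(d,p) and 25.3 kcal/mol at ωB97M-V/def2-TZVP. The blind forecast of 26.0 kcal/mol for the barrier in enthalpy above the separated molecules at ωB97M-V/def2-TZVP//B3LYP-D3(BJ)/def2-SVP in the gas phase lies 0.7 kcal/mol over the calculated value and counts as a hit.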